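`C[C:1]#[C:3]C.Fc1c(F)c(F)c([S:8][OH:2])c(F)c1F>>C/[CH:1]=[C:3](\C)[S@:8](c1c(F)c(F)c(F)c(F)c1F)=[O:2]`

`C[C:1]#[C:3]C.CC(C)[S:8][OH:2]>>CC(C)[S@@:8](/[C:3](C)=[CH:1]/C)=[O:2]`

The two reactions drawn here belong to one class: read from left to right, each is a syn addition of a sulfenic acid to an alkyne over five centres, giving the vinyl sulfoxide.

The single change between the two structures is the group on S8: a pentafluorophenyl ring in the pentafluorophenyl member, an isopropyl group in the isopropyl member. The alkyne partner is the same molecule in both reactions, a four-carbon chain with the triple bond C1-C3 in the middle and a methyl group on each of C1 and C3. The other partner is a sulfenic acid: S8 carries the varied group and the oxygen O2, and O2 carries the hydrogen H2. In the pentafluorophenyl member, S8 is bonded to one carbon of a six-membered carbon ring whose other five carbons each bear a fluorine. In the isopropyl member, S8 is bonded to a carbon that bears two methyl groups and a hydrogen. In both reactions C1-H2 forms, C3-S8 forms and O2-H2 breaks, and C1-C3 is drawn as a double bond in the product. The varied group sits directly on S8, an atom that gains a new bond, and none of its own bonds is made or broken. Each product is a vinyl sulfoxide: S8 keeps its group, holds O2 by a bond drawn double and is bonded to C3, which keeps its methyl group; C1 holds its methyl group and the former H2.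

The kind of energy and the level stay the same throughout: electronic energy, at B3LYP-D3(BJ)/def2-SVP; at 1.0 kcal/mol or less a gap counts as too close to call; the energies in both media rest on the geometries optimised in the gas phase; both members' barriers are counted from the separated molecules.

In the gas phase the barrier is 12.9 kcal/mol for the pentafluorophenyl member and 11.5 kcal/mol for the isopropyl member, a gap of 1.4 kcal/mol with the isopropyl member as the lower.

In a conductor-like polarizable continuum model of acetonitrile the calculation gives 14.9 kcal/mol for the pentafluorophenyl member and 14.2 kcal/mol for the isopropyl member; at 0.7 kcal/mol apart the two are too close to call.

Going from the gas phase to the conductor-like model of acetonitrile, the barrier of the pentafluorophenyl member moves by +2.0 kcal/mol, that of the isopropyl member by +2.7 kcal/mol; the gap between the two, counted as the isopropyl member's barrier less the pentafluorophenyl member's, changes from -1.4 kcal/mol to -0.7 kcal/mol, by 0.7 kcal/mol.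

Across 212 counted pairs of 169 reactions in this class, a gap moves by 0.3 kcal/mol in the median where a barrier moves by 2.8 kcal/mol (sizes alone), and by 0.8 kcal/mol or less in eight pairs of ten; among the 99 pairs with a called gap in the gas phase the order is the same in the conductor-like model of acetonitrile for 84, the other way round for none and too close to call for 15; this pair is among those counted.

Should a further pair of this class come up, the gap in the gas phase carries over to the conductor-like model of acetonitrile as it is, within 0.8 kcal/mol in eight cases of ten; the barriers themselves move at least twice as far: 2.8 kcal/mol in the median against 0.3 kcal/mol; these numbers leave aside how near the continuum model comes to the truth.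

The gap of this pair moves by 0.7 kcal/mol, which lies within the 0.8 kcal/mol of eight in ten; the pair's order, called in the gas phase, comes too close to call in the conductor-like model of acetonitrile.

How often such an estimate holds was counted on some computed cases of the class; for further cases it may hold less often.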